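How do these two molecules become one, bond by bond: `C[C:8]#[CH:5].C[S:9][OH:4]>>C[C:8](=[CH2:5])[S@:9](C)=[O:4]`?

Let us start with the bonds that have to be made and broken. C5-H4 forms, C8-S9 forms, and O4-H4 breaks. So two new bonds appear and one is lost. Now take the molecules apart on the page. On the left, `C[C:8]#[CH:5]` carries a triple bond between C5 and C8; C5 is the end carbon with its own hydrogen, and C8 bears the methyl group. Its partner, `C[S:9][OH:4]`, has a methyl group on S9, and S9 is bonded to O4, which carries H4. On the right, `C[C:8](=[CH2:5])[S@:9](C)=[O:4]` has the former H4 on C5 and S9 on C8, with O4 still attached to S9, and S9 keeps its methyl group. C5-C8 is drawn there as a double bond, and so is O4-S9, which was single on the left. Read across the arrow, H4 passes from O4 to C5, and S9 becomes bonded to C8.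

The step drawn here, read from left to right, is a syn addition of a sulfenic acid to an alkyne over five centres, giving the vinyl sulfoxide.

That much the drawing tells us. For the rest we need the calculation, and two conventions go with it. The level here is B3LYP-D3(BJ)/def2-SVP in the gas phase and the kind of energy electronic energy, save where another is named; a barrier is measured from the complex of the two partners. Also, the bond orders are of Wiberg's kind, in the IAO basis.

With those in hand, keep your eye on H4 and the two atoms it passes between, O4 and C5. Where does the transition state lie on the way from one end to the other? 49% of the stretch of the path in which the bonds change lies before the transition state. How far have the bond changes come there? Judged by how far the bond changes have come at the transition state, 41% on average (under 40% early, over 60% late), the transition state is central; the per cent of the stretch says where it lies on the way, which is another measure. And how high is that saddle point? The climb to it is a barrier above the complex of the two partners, in electronic energy at B3LYP-D3(BJ)/def2-SVP in the gas phase that comes to 16.5 kcal/mol. Beside it stands a barrier above the complex of the two partners, in electronic energy at ωB97M-V/def2-TZVP//B3LYP-D3(BJ)/def2-SVP in the gas phase that comes to 19.9 kcal/mol.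

Now look at H4 between O4 and C5, and at the gap between C8 and S9. 51% into the stretch of the path in which the bonds change, the electronic energy at B3LYP-D3(BJ)/def2-SVP in the gas phase stands at 16.3 kcal/mol above the complex of the two partners; C5-H4 is 1.39 Å long (bond order 0.42), C8-S9 is 2.38 Å long (0.40), O4-H4 is 1.21 Å long (0.46).

Do O4-H4 and C5-H4 change together, or one after the other? Along the path O4-H4 and C5-H4 change together, and O4-H4 and C5-H4 are about equally far along at the transition state. And where on the path does each of the three bonds reach the midpoint of its change? C5-H4 is half changed at 52% of the stretch of the path in which the bonds change, C8-S9 is half changed at 52% of that stretch, and O4-H4 is half changed at 52% of that stretch. The path has a single stage.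

Go on to O4 and H4 once more, with C5 and S9 in view. 97% into the stretch of the path in which the bonds change, the electronic energy at B3LYP-D3(BJ)/def2-SVP in the gas phase stands at 10.3 kcal/mol below the complex of the two partners; C5-H4 is 1.10 Å long (bond order 0.89), C8-S9 is 2.02 Å long (0.75), O4-H4 is 1.95 Å long (0.05). From the point at 97% of that stretch the energy has 6.4 kcal/mol yet to fall to the minimum at the product end of the path. The step has a reaction energy between the minima at the two ends of the path, in electronic energy at B3LYP-D3(BJ)/def2-SVP in the gas phase that comes to -16.7 kcal/mol. A basis as small as def2-SVP describes oxidised sulfur poorly. On the same geometries the more reliable ωB97M-V/def2-TZVP gives this step a reaction energy of -23.9 kcal/mol.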